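As a bench chemist, I look at what hangs on the reacting atoms in `Fc1ccc([N:8]=[N+:4]=[N-:5])cc1.CO/[CH:3]=[CH:7]/[N+](=O)[O-]>>CO[C@@H:3]1[N:5]=[N:4][N:8](c2ccc(F)cc2)[C@H:7]1[N+](=O)[O-]`. On the alkene, C3 carries a methoxy group and C7 carries a nitro group, and each of the two carbons keeps one hydrogen. On the azide, N8 carries the benzene ring, with fluorine on the ring carbon opposite the one bonded to N8. N4 is the middle nitrogen of the chain and N5 is the free end.

As drawn, from left to right, this step is a 1,3-dipolar cycloaddition of an azide to an alkene.

Two bonds form, N8-C7 and N5-C3. The nitrogen with the ring therefore ends up on the carbon with the nitro group, and the end nitrogen ends up on the carbon with the methoxy group. C7-C3 drops to a single bond, and N8-N4 drops to a single bond. The product as drawn has a five-membered ring made of C3, N5, N4, N8 and C7, with a double bond between N5 and N4.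

Anyone planning this step has two open questions. How high is the barrier to closing that ring? And how far does the figure differ from one level of theory to another on the same structures?

The saddle point and the minima on both sides were optimised at B3LYP-D3(BJ)/def2-SVP, and every other level named below is a single point on those geometries. What follows is electronic energy at B3LYP-D3(BJ)/def2-SVP in the gas phase, with each barrier counted from the separated molecules, wherever nothing else is named. The calculation gives a 17.3 kcal/mol barrier in electronic energy above the separated molecules at B3LYP-D3(BJ)/def2-SVP in the gas phase. For the whole step, from left to right, there is a reaction energy that comes to -22.1 kcal/mol in electronic energy between the separate, relaxed molecules of the two sides at B3LYP-D3(BJ)/def2-SVP in the gas phase.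

Now keep the structures and change the level, starting with the name that opens the same way. Here the step has a 23.0 kcal/mol barrier in electronic energy above the separated molecules at B3LYP/6-31G(d)//B3LYP-D3(BJ)/def2-SVP in the gas phase. Set against B3LYP-D3(BJ)/def2-SVP, B3LYP/6-31G(d)//B3LYP-D3(BJ)/def2-SVP raises the barrier, counted from the separated molecules, by 5.7 kcal/mol; both barriers are in electronic energy in the gas phase. The two sides of the step are separated by a reaction energy that comes to -15.5 kcal/mol in electronic energy between the separate, relaxed molecules of the two sides at B3LYP/6-31G(d)//B3LYP-D3(BJ)/def2-SVP in the gas phase.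

The two names left both begin with the Greek letter omega, so I take them one after the other. The first yields a 22.3 kcal/mol barrier in electronic energy above the separated molecules at ωB97X-D/6-311+G(d,p)//B3LYP-D3(BJ)/def2-SVP in the gas phase. Set against B3LYP-D3(BJ)/def2-SVP, ωB97X-D/6-311+G(d,p)//B3LYP-D3(BJ)/def2-SVP raises the barrier, counted from the separated molecules, by 5.0 kcal/mol; both barriers are in electronic energy in the gas phase. For the whole step it yields a reaction energy that comes to -25.9 kcal/mol in electronic energy between the separate, relaxed molecules of the two sides at ωB97X-D/6-311+G(d,p)//B3LYP-D3(BJ)/def2-SVP in the gas phase.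

The second yields a 23.0 kcal/mol barrier in electronic energy above the separated molecules at ωB97M-V/def2-TZVP//B3LYP-D3(BJ)/def2-SVP in the gas phase. Its figure for the whole step is a reaction energy that comes to -26.7 kcal/mol in electronic energy between the separate, relaxed molecules of the two sides at ωB97M-V/def2-TZVP//B3LYP-D3(BJ)/def2-SVP in the gas phase. Set against B3LYP-D3(BJ)/def2-SVP, ωB97M-V/def2-TZVP//B3LYP-D3(BJ)/def2-SVP raises the barrier, counted from the separated molecules, by 5.7 kcal/mol; both barriers are in electronic energy in the gas phase.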